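`COC(OC)[C@H](C)[c:3]1[n:2][s:6][c:8](=O)[o:1]1>>COC(OC)[C@H](C)[C:3]#[N+:2][S-:6].O=[C:8]=[O:1]`

`CCOC(=O)[C@H](C)[c:3]1[n:2][s:6][c:8](=O)[o:1]1>>CCOC(=O)[C@H](C)[C:3]#[N+:2][S-:6].O=[C:8]=[O:1]`

The pair shown is made of two reactions of a single class: each time, from left to right as drawn, a loss of carbon dioxide from a 1,3,4-oxathiazol-2-one to a nitrile sulfide.

The dimethoxymethyl member and the ethoxycarbonyl member have the same five-membered ring on the left-hand side and the same carbon dioxide on the right-hand side. Each left-hand side is one molecule: that ring, with a side chain on C3. Each right-hand side is two molecules: the open-chain nitrile sulfide, which carries the side chain, and carbon dioxide. In both reactions, the ring bonds C3-O1 and S6-C8 are gone on the right-hand side. C3-N2, drawn double in the ring, is drawn triple in the nitrile sulfide, where N2 bears a positive formal charge and S6 a negative one. C8-O1, a single bond in the ring, rises to a double bond in carbon dioxide. One group is changed: a carbon with two methoxy groups on it in the dimethoxymethyl member, an ethyl ester group in the ethoxycarbonyl member. It stands on the side-chain carbon that is bonded to C3 and bears a methyl group. One carbon therefore lies between the changed group and C3, on the left-hand side and on the right-hand side alike.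

Reaction energies are ranked with their signs, the more negative being the lower, and not ranked at 1.0 kcal/mol or less apart; structures are not part of the comparison: reactants and products are those of B3LYP-D3(BJ)/def2-SVP, and so are the harmonic frequencies; neither the level nor the medium changes: each number is a reaction energy at B3LYP-D3(BJ)/def2-SVP in the gas phase; right-hand side less left-hand side, taken between the separate, relaxed molecules of the two sides: that is either member's reaction energy; in the zero-point-corrected energy each molecule's electronic energy is raised by the zero-point energy of its harmonic vibrations.

Taken in electronic energy, the reaction energy is 15.2 kcal/mol in the dimethoxymethyl member's case and 17.4 kcal/mol in the ethoxycarbonyl member's: a difference of 2.2 kcal/mol, and the dimethoxymethyl member lies lower.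

The dimethoxymethyl member's reaction energy in the zero-point-corrected energy amounts to 12.7 kcal/mol, the ethoxycarbonyl member's to 14.8 kcal/mol: the dimethoxymethyl member is lower in reaction energy by 2.1 kcal/mol.

The ethoxycarbonyl member's reaction energy less the dimethoxymethyl member's equals the energy of an exchange on paper, in which the ethoxycarbonyl member's reaction runs forwards and the dimethoxymethyl member's backwards.

As the kind of energy changes, the dimethoxymethyl member's reaction energy shifts by -2.5 kcal/mol, the ethoxycarbonyl member's by -2.6 kcal/mol; the difference between the two changes by 0.1 kcal/mol, from +2.2 kcal/mol to +2.1 kcal/mol.

Within the class (189 counted pairs from 157 reactions), the median shift of a reaction energy is 2.5 kcal/mol in size, the median change of a difference 0.1 kcal/mol; eight in ten differences change by 0.1 kcal/mol or less; a lower member is named in electronic energy in 50 pairs; in the zero-point-corrected energy that member stays lower in 48, gives way in none, and the call is too close in 2; this pair was itself counted for the class.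

In the case of one more pair from this class, estimate the difference in the zero-point-corrected energy by the one in electronic energy; eight times out of ten the two lie within 0.1 kcal/mol; of the 50 ranked pairs the ranking survives in 48; one reaction energy alone shifts by 2.5 kcal/mol in the median, at least double the 0.1 kcal/mol of a difference; what is measured is the change of the kind of energy, not the error of the harmonic treatment.

In this pair the difference changes by 0.1 kcal/mol, within the rule's 0.1 kcal/mol; in electronic energy as in the zero-point-corrected energy, the lower reaction energy belongs to the dimethoxymethyl member.

How often such an estimate holds was counted on some computed cases of the class; for further cases it may hold less often.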